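Which bonds do you have to make and break in `O=C1CC[N+:5](=[CH2:7])[N-:8]1.CO[CH:2]=[CH2:9]>>CO[C@H:2]1[CH2:7][N:5]2CCC(=O)[N:8]2[CH2:9]1`?

As drawn, from left to right, this step is a 1,3-dipolar cycloaddition of an azomethine imine to an alkene.

Start with the new links: C7-C2 forms, and N8-C9 forms. And what gives way? C7-N5 drops to a single bond, and C2-C9 drops to a single bond; no atom leaves its partner.

What are you looking at on the left? The azomethine imine is a five-membered ring of N5, N8, a carbonyl carbon and two methylene carbons. N5 bears the formal positive charge and an exocyclic methylene, C7, while N8 bears the formal negative charge and is bonded to the carbonyl carbon. The alkene is methyl vinyl ether: C2 carries the methoxy group and one hydrogen, and C9 is a terminal methylene.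

And on the right? The formal charges are gone, and C2, C7, N5, N8 and C9 make up a new five-membered ring, fused to the old one at the two nitrogens. C2 is now a stereocentre, drawn as one configuration.

Barriers are told in electronic energy, at B3LYP-D3(BJ)/def2-SVP; no structure was relaxed in a solvent model: each such model acts on the gas-phase geometries as they are; the zero of every barrier is the separated molecules.

This step's barrier stands at 16.6 kcal/mol in a conductor-like polarizable continuum model of acetonitrile and at 15.7 kcal/mol in the SMD (solvation model based on density) continuum model of acetonitrile, and the shift is -0.9 kcal/mol.

With 247 steps of this class counted, the shifts centre on a median of -0.7 kcal/mol, with eight of ten inside -1.2 kcal/mol to -0.4 kcal/mol; this step belongs to those counted and lies within that span.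

As for a further step of this class, its barrier in the conductor-like model of acetonitrile less 0.7 kcal/mol stands for the one in the SMD model of acetonitrile, in most cases within 0.5 kcal/mol, the farthest that the span runs from its median; the margin is as wide as the shift scatters in the class and says nothing of a model's accuracy; more than half of the median shift is margin here (0.5 kcal/mol of 0.7 kcal/mol): the direction carries to a further step, the size much less so.

Taking this step as the case, 16.6 kcal/mol less 0.7 kcal/mol is 15.9 kcal/mol; computed in the SMD model of acetonitrile, the barrier is 15.7 kcal/mol; the two lie 0.2 kcal/mol apart, inside the margin; the barrier in the conductor-like model of acetonitrile, left as it is, lies 0.9 kcal/mol from the value computed in the SMD model of acetonitrile.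

How often such an estimate holds was counted on some computed cases of the class; for further cases it may hold less often.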